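Which groups sit on the reacting atoms? You can read them off the reaction as drawn, `[CH3:4][OH:6].c1ccc(/[N:9]=[CH:5]/c2ccco2)cc1>>[CH2:4]=[O:6].c1ccc([NH:9][CH2:5]c2ccco2)cc1`. As drawn, from left to right, this step is an uncatalysed transfer of two hydrogens from an alcohol to an imine.

Start with the alcohol, which is methanol. Its carbon, C4, carries O6, H4 and two further hydrogens that bear no label. O6 carries H6 as its one hydrogen. Now the imine. What sits on C5? A furan ring, joined through the ring carbon next to the ring oxygen, and one hydrogen, and C5 is doubly bonded to N9. And on N9? A phenyl ring, and no hydrogen at all. The furan ring has five atoms, one of them oxygen; the phenyl ring has six carbons.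

Which hydrogens change partners? H4 passes from C4 to C5: H4-C4 breaks and H4-C5 forms. H6 passes from O6 to N9: O6-H6 breaks and H6-N9 forms. What becomes of the bonds between the heavy atoms? C4-O6 rises to a double bond, and methanol ends as formaldehyde, with the two unnamed hydrogens on C4. C5-N9 drops to a single bond. In the amine on the product side, C5 is a methylene carbon holding the former H4 and its original hydrogen, attached to the furan ring, and N9 holds the former H6 and the phenyl ring.

Every structure stays as optimised in the gas phase; a solvent model changes the energy alone; every barrier here is an electronic energy at B3LYP-D3(BJ)/def2-SVP; each barrier stands above the separated molecules. For this step a barrier of 20.1 kcal/mol in the gas phase stands beside one of 22.0 kcal/mol in a conductor-like polarizable continuum model of acetonitrile, and the shift is +1.9 kcal/mol. In the class as counted, 167 steps, the median shift of the barrier is +1.3 kcal/mol; eight of ten lie between +0.6 kcal/mol and +1.9 kcal/mol; this step, itself counted, lies at the upper edge of that span. For a further step that belongs to this class, the barrier in the gas phase plus 1.3 kcal/mol serves as the estimate of the one in the conductor-like model of acetonitrile, in most cases within 0.7 kcal/mol (so far does the span reach from its median); such a margin leaves the continuum model's own error aside; at 0.7 kcal/mol the margin is over half of the median's 1.3 kcal/mol: the rule says which way the barrier shifts rather than how far. With this step's own numbers the rule reads 20.1 kcal/mol plus 1.3 kcal/mol, or 21.4 kcal/mol; the calculation in the conductor-like model of acetonitrile gives 22.0 kcal/mol, and that leaves 0.6 kcal/mol, inside the margin; had nothing been added, 1.9 kcal/mol would lie between the two.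

How often such an estimate holds was counted on some computed cases of the class; for further cases it may hold less often.

B3LYP-D3(BJ)/def2-SVP puts this step's gas-phase barrier too low: on the same geometries ωB97M-V/def2-TZVP gives 30.4 kcal/mol.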